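`CC/[C:9](C)=[S+:1]/[O-:4].FC(F)(F)[C:5]#[CH:7]`

All four reactants share one frame: C9 is doubly bonded to S1, S1 bears O4, and C9 carries a methyl group beside one group that changes from member to member. The partner is the same throughout, `[CH:7]#[C:5]C(F)(F)F`, with a hydrogen on C7 and the trifluoromethyl group on C5. Two bonds form, C9-C7 and O4-C5. C9-S1 drops to a single bond and C7-C5 drops to a double bond. The reacting atoms C9, S1, O4, C5 and C7 form a ring of five atoms at the transition state.

The group that varies stands directly on C9, a reacting atom. In `CC/[C:9](C)=[S+:1]/[O-:4]` it is ethyl, in `COC/[C:9](C)=[S+:1]/[O-:4]` methoxymethyl and in `C/[C:9](CC#N)=[S+:1]\[O-:4]` cyanomethyl. These three attach through a methylene carbon, which bears a methyl group, a methoxy group and a cyano group respectively. In `C/[C:9](=[S+:1]\[O-:4])C1OCCO1` the atom on C9 is a ring carbon bearing two oxygens. As drawn, the members fall into a group of three and a single one.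

How high is the barrier for each, how widely do the barriers spread, and which other quantity changes from member to member along with them? What follows is electronic energy at ωB97M-V/def2-TZVP on geometries from B3LYP-D3(BJ)/def2-SVP in the gas phase wherever nothing else is named, with each barrier counted from the separated molecules. Setting neighbours side by side, the barrier in electronic energy above the separated molecules at ωB97M-V/def2-TZVP//B3LYP-D3(BJ)/def2-SVP in the gas phase for the 1,3-dioxolan-2-yl member, 20.6 kcal/mol, and that for the ethyl member, 21.5 kcal/mol, are about the same. In the next pair, the barrier in electronic energy above the separated molecules at ωB97M-V/def2-TZVP//B3LYP-D3(BJ)/def2-SVP in the gas phase for the methoxymethyl member, 21.8 kcal/mol, and that for the cyanomethyl member, 21.9 kcal/mol, are about the same. All four lie within a range of 1.3 kcal/mol between the lowest and the highest value of the barrier in electronic energy above the separated molecules at ωB97M-V/def2-TZVP//B3LYP-D3(BJ)/def2-SVP in the gas phase in the series.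

Does the reaction energy change from member to member along with the barrier? Forming `C[C@]1(C2OCCO2)C=C(C(F)(F)F)OS1` comes with a reaction energy of -56.9 kcal/mol in electronic energy between the separate, relaxed molecules of the two sides at ωB97M-V/def2-TZVP//B3LYP-D3(BJ)/def2-SVP in the gas phase for the 1,3-dioxolan-2-yl member. For `CC[C@]1(C)C=C(C(F)(F)F)OS1` the calculation gives a reaction energy of -53.2 kcal/mol in electronic energy between the separate, relaxed molecules of the two sides at ωB97M-V/def2-TZVP//B3LYP-D3(BJ)/def2-SVP in the gas phase for the ethyl member. Closing the ring of `COC[C@@]1(C)C=C(C(F)(F)F)OS1` comes to a reaction energy of -54.1 kcal/mol in electronic energy between the separate, relaxed molecules of the two sides at ωB97M-V/def2-TZVP//B3LYP-D3(BJ)/def2-SVP in the gas phase for the methoxymethyl member. The ring of `C[C@]1(CC#N)C=C(C(F)(F)F)OS1` stands at a reaction energy of -54.3 kcal/mol in electronic energy between the separate, relaxed molecules of the two sides at ωB97M-V/def2-TZVP//B3LYP-D3(BJ)/def2-SVP in the gas phase for the cyanomethyl member.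

Next comes the saddle point itself: how far have C9-C7 and O4-C5 come there? Bond orders are Wiberg bond orders in the IAO basis, at B3LYP-D3(BJ)/def2-SVP. The transition state is early in all four members. On average the two forming bonds stand at 30% of their change in bond order at the transition state of the 1,3-dioxolan-2-yl member, and on average the two forming bonds stand at 29% of their change in bond order at the transition state of the ethyl member. On average the two forming bonds stand at 29% of their change in bond order at the transition state of the methoxymethyl member, and on average the two forming bonds stand at 30% of their change in bond order at the transition state of the cyanomethyl member.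

How evenly do the bonds change? The synchronicity is one number for that question, and the calculation finds a synchronicity of 0.89 at the transition state of the 1,3-dioxolan-2-yl member and a synchronicity of 0.92 at the transition state of the ethyl member. The next pair shows a synchronicity of 0.92 at the transition state of the methoxymethyl member and a synchronicity of 0.91 at the transition state of the cyanomethyl member.

What distance separates O4 and C5 at that point? The optimised geometries have O4-C5 measuring 2.12 Å at the transition state of the 1,3-dioxolan-2-yl member and O4-C5 measuring 2.11 Å at the transition state of the ethyl member. The other two members have O4-C5 measuring 2.12 Å at the transition state of the methoxymethyl member and O4-C5 measuring 2.11 Å at the transition state of the cyanomethyl member.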